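`CO[C:8]1=[N:2][C@H:6](C2OCCO2)[CH2:9]1`

C9-C6, C9-C8, N2-C6 and C8-N2 are the four bonds at stake in `CO[C:8]1=[N:2][C@H:6](C2OCCO2)[CH2:9]1>>CO[C:8](/[N:2]=[CH:6]\C1OCCO1)=[CH2:9]`. Which of them is made and which is broken? No pair of atoms that stood apart in the reactant is joined by a new bond here. C9-C6 breaks, and it is the one bond that is lost outright. C9-C8 rises to a double bond. N2-C6 rises to a double bond. C8-N2 drops to a single bond.

What does the starting structure look like? The reactant, `COC1=N[C@H](C2OCCO2)C1`, has a four-membered ring of one nitrogen and three carbons. The labelled drawing, `CO[C:8]1=[N:2][C@H:6](C2OCCO2)[CH2:9]1`, places the methoxy group on C8, which is doubly bonded to N2. N2 is singly bonded to C6. C6 carries one hydrogen and the dioxolane group, and C9 is a methylene joined to both C6 and C8. The dioxolane group is a five-membered ring with two oxygens, attached to C6 through the carbon that stands between those oxygens.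

What does the ring become? The product, `[CH2:9]=[C:8](/[N:2]=[CH:6]\C1OCCO1)OC`, is an open chain in which the labelled atoms run C9, C8, N2, C6. C9 is now a terminal methylene doubly bonded to C8, and N2 is doubly bonded to C6. The labelled atoms carry one double bond in the reactant and two in the product. C6 is a stereocentre in the reactant as drawn, and in the product it is a doubly bonded carbon with one hydrogen.

What stays as it was? No hydrogen moves: C9 has two on both sides of the arrow, and C6 has one. The methoxy group remains on C8 and the dioxolane group on C6, and no bond inside either group changes. Reactant and product are isomers.

How high is the pass between the ring and the chain?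

No structure was relaxed in a solvent: each number there rests on single points at the gas-phase geometries and is set against the gas phase; energies are electronic, at B3LYP-D3(BJ)/def2-SVP, the barrier counted from the minimum at the reactant end of the path; 0.5 kcal/mol or less counts as about the same. The calculation gives the ring opening a barrier of 38.1 kcal/mol in the gas phase. In the conductor-like model acetonitrile raises the barrier by 0.9 kcal/mol and toluene raises it by 0.4 kcal/mol: the second counts as about the same as in the gas phase. In SMD acetonitrile raises the barrier by 1.7 kcal/mol and toluene raises it by 1.0 kcal/mol. For acetonitrile SMD leaves the barrier 0.8 kcal/mol above the conductor-like model's, the larger of the two gaps between the models.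

Where does the charge stand on C8, N2, C6 and C9 at the saddle point?

The charges are IAO charges. The labelled atoms are the four ring atoms of the reactant as drawn, C8, N2, C6 and C9: C9-C6 breaks, C9-C8 rises to a double bond, N2-C6 rises to a double bond and C8-N2 drops to a single bond. At the transition state the labelled atoms bear about as much charge, signs aside, as at the reactant end of the path. In every 100 steps computed alike whose labelled atoms bear about as much charge, signs aside, at the transition state, acetonitrile in the conductor-like model lowers the barrier in 48, raises it in 17 and leaves it about the same in 35: this step belongs to the 17 with the higher barrier; in SMD acetonitrile raises this step's barrier.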